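`[CH:7]#[N+:2][NH-:3].COC[C:1](C)=[CH2:5]`

Let us put the bonds on the board. C7-C1 forms and N3-C5 forms; those are the two new bonds. The three-atom partner `[CH:7]#[N+:2][NH-:3]` brings C7 at one end and N3 at the other, with N2 between them bearing the formal positive charge and N3 the negative one. The alkene `COC[C:1](C)=[CH2:5]` brings C1, which carries a methyl group and the methoxymethyl arm, and C5, its methylene end. As drawn, C7-N2 drops to a double bond and C1-C5 drops to a single bond. The product `COC[C@@:1]1(C)[CH:7]=[N:2][NH:3][CH2:5]1` is a ring in which C1 has become a carbon with four carbon neighbours and N3 keeps its hydrogen.

At the saddle point the reacting atoms C7, N2, N3, C5 and C1 form a ring of five atoms. We located that saddle point, and the minima on both sides of it, at B3LYP-D3(BJ)/def2-SVP in the gas phase. Every other level we bring in is a single point on those structures.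

Now we need an energy, so we fix our convention: unless something else is named, an energy here is an electronic energy at B3LYP-D3(BJ)/def2-SVP in the gas phase, and a barrier is counted from the separated molecules.

What do we want to know? How high is the barrier of this step, and how does the number differ when we keep the structures and change the level?

We take the shifts one level at a time. For the other small-basis level, going from B3LYP-D3(BJ)/def2-SVP to PBE0-D3(BJ)/def2-SVP//B3LYP-D3(BJ)/def2-SVP, in electronic energy in the gas phase, moves the barrier, counted from the separated molecules, by 0.5 kcal/mol, which counts as about the same. Then the level with the triple-zeta basis: going from B3LYP-D3(BJ)/def2-SVP to ωB97X-D/6-311+G(d,p)//B3LYP-D3(BJ)/def2-SVP, in electronic energy in the gas phase, raises the barrier, counted from the separated molecules, by 3.2 kcal/mol.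

Next we write the barriers themselves underneath, in the same order of levels. The geometry's own level yields a 4.9 kcal/mol barrier in electronic energy above the separated molecules at B3LYP-D3(BJ)/def2-SVP in the gas phase. The first single point comes out as a 4.5 kcal/mol barrier in electronic energy above the separated molecules at PBE0-D3(BJ)/def2-SVP//B3LYP-D3(BJ)/def2-SVP in the gas phase. For the second single point we write down an 8.2 kcal/mol barrier in electronic energy above the separated molecules at ωB97X-D/6-311+G(d,p)//B3LYP-D3(BJ)/def2-SVP in the gas phase.

How do the two sides of the arrow compare in energy? Here again we go level by level. The calculation finds a reaction energy of -62.6 kcal/mol in electronic energy between the separate, relaxed molecules of the two sides at B3LYP-D3(BJ)/def2-SVP in the gas phase. Beside it on the board stands a reaction energy of -71.7 kcal/mol in electronic energy between the separate, relaxed molecules of the two sides at PBE0-D3(BJ)/def2-SVP//B3LYP-D3(BJ)/def2-SVP in the gas phase. The remaining entry is a reaction energy of -68.1 kcal/mol in electronic energy between the separate, relaxed molecules of the two sides at ωB97X-D/6-311+G(d,p)//B3LYP-D3(BJ)/def2-SVP in the gas phase.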